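Two bonds have to be made in `C[CH:3]=[N+:6]=[N-:9].C[C:5](C1CC1)=[CH2:7]>>C[C@H:3]1[N:6]=[N:9][C@@:5](C)(C2CC2)[CH2:7]1`: C3-C7 and N9-C5. No bond is drawn as breaking outright. C3 carries a methyl group and a hydrogen, and N9 is the terminal nitrogen of the diazo unit. On the alkene, C7 is the methylene end, and C5 bears a methyl group and a cyclopropyl ring. C3-N6 drops to a single bond. C7-C5 drops to a single bond as well. The drawn product contains a five-membered ring made of C3, N6, N9, C5 and C7. The step drawn here, read from left to right, is a 1,3-dipolar cycloaddition of a diazo compound to an alkene.

What has to be known about this step? How high is the saddle point, in which the reacting atoms form a ring of five atoms? What separates the two sides in energy? And what becomes of each number at another level? Any answer needs a starting level: the saddle point and the minima on both sides were optimised at B3LYP-D3(BJ)/def2-SVP, and every other level here is a single point on those structures. The level is B3LYP-D3(BJ)/def2-SVP in the gas phase, the energies are given in electronic energy and a barrier is counted from the separated molecules, unless something else is named.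

The calculation finds a barrier of 11.1 kcal/mol above the separated molecules, in electronic energy at B3LYP-D3(BJ)/def2-SVP in the gas phase. For the two sides of the step it gives a reaction energy that comes to -37.0 kcal/mol between the separate, relaxed molecules of the two sides, in electronic energy at B3LYP-D3(BJ)/def2-SVP in the gas phase.

A sceptic stops here and asks how far these two numbers depend on the level. The next level to test is PBE0-D3(BJ)/def2-SVP, which carries the same basis set. The saddle point now stands at a barrier of 10.7 kcal/mol above the separated molecules, in electronic energy at PBE0-D3(BJ)/def2-SVP//B3LYP-D3(BJ)/def2-SVP in the gas phase. The two sides are separated by a reaction energy that comes to -45.0 kcal/mol between the separate, relaxed molecules of the two sides, in electronic energy at PBE0-D3(BJ)/def2-SVP//B3LYP-D3(BJ)/def2-SVP in the gas phase. In electronic energy in the gas phase, the change from B3LYP-D3(BJ)/def2-SVP to PBE0-D3(BJ)/def2-SVP//B3LYP-D3(BJ)/def2-SVP moves the barrier, counted from the separated molecules, by 0.4 kcal/mol: the two values count as about the same.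

The two remaining levels share a different basis set, and each needs its own check. What does ωB97M-V/def2-TZVP give for the same saddle point? The step shows a barrier of 14.8 kcal/mol above the separated molecules, in electronic energy at ωB97M-V/def2-TZVP//B3LYP-D3(BJ)/def2-SVP in the gas phase. Its two sides are separated by a reaction energy that comes to -43.1 kcal/mol between the separate, relaxed molecules of the two sides, in electronic energy at ωB97M-V/def2-TZVP//B3LYP-D3(BJ)/def2-SVP in the gas phase. In electronic energy in the gas phase, the change from B3LYP-D3(BJ)/def2-SVP to ωB97M-V/def2-TZVP//B3LYP-D3(BJ)/def2-SVP raises the barrier, counted from the separated molecules, by 3.7 kcal/mol.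

One level is left, ωB97X-D/def2-TZVP, and the same two questions go to it. For the saddle point there is a barrier of 16.8 kcal/mol above the separated molecules, in electronic energy at ωB97X-D/def2-TZVP//B3LYP-D3(BJ)/def2-SVP in the gas phase. For the two sides there is a reaction energy that comes to -40.1 kcal/mol between the separate, relaxed molecules of the two sides, in electronic energy at ωB97X-D/def2-TZVP//B3LYP-D3(BJ)/def2-SVP in the gas phase. In electronic energy in the gas phase, the change from B3LYP-D3(BJ)/def2-SVP to ωB97X-D/def2-TZVP//B3LYP-D3(BJ)/def2-SVP raises the barrier, counted from the separated molecules, by 5.7 kcal/mol.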